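I begin at the reactant end, with two separate molecules and every bond as drawn. Here is the whole step: `CC(=O)/[CH:7]=[N+:4](\C)[CH2-:9].C[C:5](C(F)(F)F)=[CH2:6]>>CC(=O)[C@@H:7]1[N:4](C)[CH2:9][CH2:6][C@:5]1(C)C(F)(F)F`. The step drawn here, read from left to right, is a 1,3-dipolar cycloaddition of an azomethine ylide to an alkene.

I read the dipole atom by atom. N4 carries the positive charge and a methyl group. It has a double bond to C7. C7 holds one hydrogen and the acetyl group. C9 is a methylene end with the negative charge, bonded to N4. So the dipole runs C7, N4, C9.

Now the alkene. C5 bears a methyl group and a trifluoromethyl group. C6 is the methylene end with two hydrogens, and C5-C6 is the double bond.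

Now the changes. Two bonds form: C7-C5 and C9-C6. C5-C6 drops to a single bond, and so does N4-C7. The product as drawn has a five-membered ring. In that product N4 carries no charge, and C7 and C5 are stereocentres. The acetyl group and the trifluoromethyl group stay outside the bonds that change.

I need numbers now, so I fix the terms. Energies are given in electronic energy at B3LYP-D3(BJ)/def2-SVP in the gas phase and a barrier is counted from the complex of the two partners, unless something else is named. Also, the bond orders are of Wiberg's kind, in the IAO basis. The path has a single stage.

I look at C7-C5 and C9-C6 along the way. 1% of the way along the stretch of the path in which the bonds change, the electronic energy at B3LYP-D3(BJ)/def2-SVP in the gas phase lies 1.6 kcal/mol above the complex of the two partners; C7-C5 measures 2.89 Å (bond order 0.06), C9-C6 measures 2.70 Å (0.09).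

Next, the saddle. Where does the transition state lie? The transition state is reached at 32% of the stretch of the path in which the bonds change. What do C7-C5 and C9-C6 measure there? 32% of the way along the stretch of the path in which the bonds change, the electronic energy at B3LYP-D3(BJ)/def2-SVP in the gas phase lies 4.6 kcal/mol above the complex of the two partners; C7-C5 measures 2.63 Å (bond order 0.19), C9-C6 measures 2.24 Å (0.34). How high is it? The computed climb comes out as a 4.6 kcal/mol barrier at B3LYP-D3(BJ)/def2-SVP in the gas phase, in electronic energy, above the complex of the two partners. Beside that figure stands a 6.8 kcal/mol barrier at ωB97M-V/def2-TZVP//B3LYP-D3(BJ)/def2-SVP in the gas phase, in electronic energy, above the complex of the two partners.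

I note the shape at C5 and C7: exo, with the methyl group on C5 as reference, and s-cis for the carbonyl group on C7.

How far have the two forming bonds come by then? Early or late is judged here by the bond orders: on average the two forming bonds have come 26% of their way at the transition state (early under 40%, late over 60%), which makes it early; the place on the way, in per cent of the stretch, is a second measure.

Now I go past the saddle and read C7-C5 and C9-C6 again. 76% of the way along the stretch of the path in which the bonds change, the electronic energy at B3LYP-D3(BJ)/def2-SVP in the gas phase lies 16.6 kcal/mol below the complex of the two partners; C7-C5 measures 2.15 Å (bond order 0.60), C9-C6 measures 1.59 Å (0.93). At 76% of that stretch the path is not yet at its end: the energy there lies 21.7 kcal/mol above the minimum at the product end of the path. The calculation gives the step a -38.3 kcal/mol reaction energy at B3LYP-D3(BJ)/def2-SVP in the gas phase, in electronic energy, between the minima at the two ends of the path. For steps of this kind the more reliable ωB97M-V/def2-TZVP puts the reaction energy about 9 kcal/mol lower than B3LYP-D3(BJ)/def2-SVP does, which would make it about -47 kcal/mol for this step.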